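`C=[C:1]([CH:6]=O)[C:7](=O)[NH:8]O`

One bond has to be made and two have to be broken: N8-C6 forms, while C1-C6 breaks and N8-C7 breaks. The starting material is `C=[C:1]([CH:6]=O)[C:7](=O)[NH:8]O`. C1 is the substituted carbon of the terminal alkene, and it carries two carbonyl groups. One is the aldehyde carbon C6. The other is C7, the carbonyl carbon of the amide, and C7 is bonded to N8, which bears a hydroxyl group and a hydrogen. The products are `C=[C:1]=[C:7]=O` and `O=[CH:6][NH:8]O`. So the formyl group leaves C1 and ends up on nitrogen, and the nitrogen leaves C7. What stays is a chain of three carbons and an oxygen, drawn with double bonds throughout, and in it C7-C1 rises to a double bond.

The four atoms C1, C6, N8 and C7 are the ones that matter, and at the transition state the reacting atoms form a ring of four atoms. For anyone planning around a compound like this, the practical questions are plain. How high is the barrier for this fragmentation? Where on the path does the transition state lie? What do the three bonds look like at the top?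

Two conventions come before any number. On bonding, by bond order is meant the Wiberg bond order in the IAO basis, by charge the IAO charge. On energies, unless something else is named, an energy here is an electronic energy at B3LYP-D3(BJ)/def2-SVP in the gas phase, and a barrier is counted from the minimum at the reactant end of the path.

Now walk the path from the reactant end. The thing to watch at the opening point is the gap between the nitrogen and the aldehyde carbon, set against the two bonds that are to be given up. The calculation finds that at 25% of the stretch of the path in which the bonds change the electronic energy at B3LYP-D3(BJ)/def2-SVP in the gas phase is 22.4 kcal/mol above the minimum at the reactant end of the path, with N8-C6 at 2.28 Å (bond order 0.12), C1-C6 at 1.53 Å (0.96), N8-C7 at 1.41 Å (1.06).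

The next place to look is the top of the profile, with the same three bonds in view: the contact between nitrogen and the formyl carbon, the link from that carbon to the alkene carbon, and the amide bond. As for its position, the transition state lies at 72% of the stretch of the path in which the bonds change. There, at 72% of the stretch of the path in which the bonds change the electronic energy at B3LYP-D3(BJ)/def2-SVP in the gas phase is 66.0 kcal/mol above the minimum at the reactant end of the path, with N8-C6 at 1.52 Å (bond order 0.84), C1-C6 at 2.24 Å (0.28), N8-C7 at 1.72 Å (0.56). On the character of this saddle point, judged by how far the bond changes have come, the transition state is late.

Do the three changes come as separate events with a pause between them, or as one sweep? In the computed profile along the path the bonds change in one stage.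

That leaves the cost of the fragmentation. The path itself has a barrier of 66.0 kcal/mol in electronic energy above the minimum at the reactant end of the path at B3LYP-D3(BJ)/def2-SVP in the gas phase. A single-point energy on the same geometries yields a barrier of 66.5 kcal/mol in electronic energy above the minimum at the reactant end of the path at ωB97M-V/def2-TZVP//B3LYP-D3(BJ)/def2-SVP in the gas phase.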